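A: The bonds to make and break stand in `C[C:3](=[O:8])[N:5](C)[SiH2:1]c1ccccc1Cl>>C/[C:3]([O:8][SiH2:1]c1ccccc1Cl)=[N:5]\C`: Si1-O8 forms and Si1-N5 breaks.

B: And the carbon between N5 and O8?

A: In the same step N5-C3 rises to a double bond and C3-O8 drops to a single bond. Silicon keeps its two hydrogens and its chlorinated benzene ring, and a methyl group stays on each of C3 and N5. As drawn, from left to right, this step is a 1,3-shift of a silyl group from nitrogen to oxygen.

B: Where do the structures for the energies come from?

A: The saddle point and the minima on both sides were optimised at B3LYP-D3(BJ)/def2-SVP in the gas phase. Every other level here is a single point on those geometries.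

B: Then the questions are plain. How high is the barrier at each level, what is the reaction energy, and how far does each level stand from the level of the geometries?

A: Begin with the level of the geometries. What follows is electronic energy at B3LYP-D3(BJ)/def2-SVP in the gas phase, with each barrier counted from the reactant at its lowest located minimum, wherever nothing else is named. The step needs a 16.5 kcal/mol barrier in electronic energy above the reactant at its lowest located minimum at B3LYP-D3(BJ)/def2-SVP in the gas phase. The same step has a reaction energy of 7.1 kcal/mol in electronic energy between the reactant and the product, each at its lowest located minimum at B3LYP-D3(BJ)/def2-SVP in the gas phase.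

B: Next, B3LYP/def2-SVP on those structures?

A: On those geometries the step needs a 15.4 kcal/mol barrier in electronic energy above the reactant at its lowest located minimum at B3LYP/def2-SVP//B3LYP-D3(BJ)/def2-SVP in the gas phase. Beside it stands a reaction energy of 5.1 kcal/mol in electronic energy between the reactant and the product, each at its lowest located minimum at B3LYP/def2-SVP//B3LYP-D3(BJ)/def2-SVP in the gas phase. Set against B3LYP-D3(BJ)/def2-SVP, B3LYP/def2-SVP//B3LYP-D3(BJ)/def2-SVP lowers the barrier, counted from the reactant at its lowest located minimum, by 1.1 kcal/mol; both barriers are in electronic energy in the gas phase.

B: And with the basis set changed, B3LYP/6-31G(d)?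

A: Here the step needs a 13.9 kcal/mol barrier in electronic energy above the reactant at its lowest located minimum at B3LYP/6-31G(d)//B3LYP-D3(BJ)/def2-SVP in the gas phase. It has a reaction energy of 3.7 kcal/mol in electronic energy between the reactant and the product, each at its lowest located minimum at B3LYP/6-31G(d)//B3LYP-D3(BJ)/def2-SVP in the gas phase. Set against B3LYP-D3(BJ)/def2-SVP, B3LYP/6-31G(d)//B3LYP-D3(BJ)/def2-SVP lowers the barrier, counted from the reactant at its lowest located minimum, by 2.6 kcal/mol; both barriers are in electronic energy in the gas phase.

B: Now another functional on the earlier basis set: ωB97X-D/def2-SVP?

A: The calculation arrives at a 16.1 kcal/mol barrier in electronic energy above the reactant at its lowest located minimum at ωB97X-D/def2-SVP//B3LYP-D3(BJ)/def2-SVP in the gas phase. For the overall step it has a reaction energy of 8.3 kcal/mol in electronic energy between the reactant and the product, each at its lowest located minimum at ωB97X-D/def2-SVP//B3LYP-D3(BJ)/def2-SVP in the gas phase. Set against B3LYP-D3(BJ)/def2-SVP, ωB97X-D/def2-SVP//B3LYP-D3(BJ)/def2-SVP moves the barrier, counted from the reactant at its lowest located minimum, by 0.4 kcal/mol: the two values count as about the same; both barriers are in electronic energy in the gas phase.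

B: What does M06-2X/6-311+G(d,p) give, where functional and basis set both differ?

A: On the same structures the step needs a 17.4 kcal/mol barrier in electronic energy above the reactant at its lowest located minimum at M06-2X/6-311+G(d,p)//B3LYP-D3(BJ)/def2-SVP in the gas phase. Its overall balance is a reaction energy of 6.8 kcal/mol in electronic energy between the reactant and the product, each at its lowest located minimum at M06-2X/6-311+G(d,p)//B3LYP-D3(BJ)/def2-SVP in the gas phase. Set against B3LYP-D3(BJ)/def2-SVP, M06-2X/6-311+G(d,p)//B3LYP-D3(BJ)/def2-SVP moves the barrier, counted from the reactant at its lowest located minimum, by 0.9 kcal/mol: the two values count as about the same; both barriers are in electronic energy in the gas phase.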